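Student: How close can somebody get to the barrier and the saddle-point geometry of this reaction from the drawn structures alone?

Let me begin with what the forecaster could see and what it could not. It saw the two reactants, `C=C(C)[C:1]#[N:8]` and `C[O:6][CH3:2]`, and the single product, `C=C(C)/[C:1](=[N:8]/[CH3:2])[O:6]C`. It was told which bonds change, and it knew the method and the medium. It saw no energy, no distance and no bond order from the calculation.

The drawings themselves say this much. In the reactants C2 is a methyl carbon on the ether oxygen O6, and C1 is the carbon of the cyano group, triply bonded to N8. In the product C2 sits on N8, and O6 sits on C1. C2-N8 forms, O6-C1 forms, and C2-O6 breaks. C1-N8 is drawn triple in the reactant and double in the product. The four reacting atoms close a ring of four atoms at the transition state.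

Now the reasoning from those drawings. The forecaster reasoned that nothing activates either partner. It thought the ether oxygen a weak nucleophile and the nitrile carbon only a modest electrophile. It judged that the departing oxygen group would be a poor leaving group in this medium. The forecaster argued that the methyl carbon would have to be handed over from the front side, with O6 and N8 at an acute angle at C2. It also expected the cyano group to bend strongly away from linearity. The forecaster concluded that a four-centre exchange of this kind should carry a very high barrier. The isopropenyl group on C1 was expected to bring no relief.

On the look of the transition state, the forecaster assumed that product and reactants would lie close in energy, the product perhaps somewhat below. From this it inferred that the transition state should be central.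

On geometry, the forecaster pictured O6 binding to C1 before the methyl group could move across, and it therefore expected O6-C1 to be largely formed at the transition state. It thought the methyl group would be flattened and cation-like between O6 and N8, so it expected C2-O6 to be strongly stretched.

Bond orders (Wiberg, IAO basis) and IAO charges are ours, at B3LYP-D3(BJ)/def2-SVP on the geometries of the RGD1 data set. The saddle point and the energies are that set's own: electronic energies at B3LYP-D3/TZVP in the gas phase, each side as the set optimised it, each molecule on its own. The set assigned the saddle point to this reaction with a trained classifier, and it reports no path followed from it at a DFT level.

Take the new carbon-oxygen bond as the opening item. The optimised saddle point has an O6-C1 distance of 1.54 Å at the transition state, and the forecast of 1.50 Å for O6-C1 came out 0.04 Å too short, which counts as a hit. In bond-order terms, O6-C1 has made 68% of its change in bond order.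

Next comes the bond between the methyl carbon and the ether oxygen. The same structure shows a C2-O6 distance of 1.99 Å. The forecast of 2.05 Å for C2-O6 came out 0.06 Å too long, which counts as a hit. For its share of the change, C2-O6 has made 57% of its change in bond order.

The third bond of the ring joins the methyl carbon to the nitrogen. In the calculation it appears as a C2-N8 distance of 2.30 Å, and C2-N8 has made 41% of its change in bond order. The cyano bond itself is found as C1-N8 with a bond order of 2.14.

How do these shares look side by side? On average the three forming and breaking bonds stand at 55% of their change in bond order. That brings us to the position of the saddle point: the blind forecast that the transition state would be central holds: the saddle point is central.

The energies remain. For the two sides, the calculation gives a -8.7 kcal/mol reaction energy. The way back from the product has a reverse barrier of 84.0 kcal/mol above the product. In the forward direction the saddle point stands as a 75.3 kcal/mol barrier above the separate reactants, and the blind forecast of 80.0 kcal/mol for the barrier came out 4.7 kcal/mol too high.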